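Which bonds have to be made and broken in `C[C:9](C)=[CH2:8].N[NH:1][CH2:5]O>>C[CH:9](C)[CH3:8].N/[N:1]=[CH:5]\O`? C9-H5 and C8-H1 form, while H5-C5 and H1-N1 break. C5-N1 rises to a double bond, and C9-C8 drops to a single bond. Both hydrogens therefore pass from one molecule to the other. H5 starts on C5, the carbon that carries the hydroxyl group, and ends on C9, the carbon with two methyl groups. H1 starts on N1, the nitrogen that carries the amino group, and ends on C8, the methylene end. At the saddle point the reacting atoms form a ring of six atoms: C9, H5, C5, N1, H1 and C8.

What has to be known before any energy can be read? Where the structures came from, to begin with. The saddle point and the minima on both sides were optimised at B3LYP-D3(BJ)/def2-SVP, and every other level here is a single point on those structures. Three questions stay open. How high is the barrier at that level, what does each other level give, and how far apart are the numbers? Unless something else is named, an energy here is an electronic energy at B3LYP-D3(BJ)/def2-SVP in the gas phase, and a barrier is counted from the separated molecules.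

The step faces a barrier of 32.6 kcal/mol in electronic energy above the separated molecules at B3LYP-D3(BJ)/def2-SVP in the gas phase. And the balance between the two sides? The calculation has a reaction energy in electronic energy between the separate, relaxed molecules of the two sides at B3LYP-D3(BJ)/def2-SVP in the gas phase that comes to -20.0 kcal/mol.

That is one level's answer, and a sceptic asks for another. What does B3LYP/def2-SVP say on those structures? It gives a barrier of 38.9 kcal/mol in electronic energy above the separated molecules at B3LYP/def2-SVP//B3LYP-D3(BJ)/def2-SVP in the gas phase. For the two sides there is a reaction energy in electronic energy between the separate, relaxed molecules of the two sides at B3LYP/def2-SVP//B3LYP-D3(BJ)/def2-SVP in the gas phase that comes to -19.7 kcal/mol. How large is the shift? In electronic energy in the gas phase, the change from B3LYP-D3(BJ)/def2-SVP to B3LYP/def2-SVP//B3LYP-D3(BJ)/def2-SVP raises the barrier, counted from the separated molecules, by 6.3 kcal/mol.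

Two levels remain, and M06-2X/def2-TZVP comes next. Here the calculation finds a barrier of 45.0 kcal/mol in electronic energy above the separated molecules at M06-2X/def2-TZVP//B3LYP-D3(BJ)/def2-SVP in the gas phase. The two sides stand at a reaction energy in electronic energy between the separate, relaxed molecules of the two sides at M06-2X/def2-TZVP//B3LYP-D3(BJ)/def2-SVP in the gas phase that comes to -15.9 kcal/mol. Again, what is the shift? In electronic energy in the gas phase, the change from B3LYP-D3(BJ)/def2-SVP to M06-2X/def2-TZVP//B3LYP-D3(BJ)/def2-SVP raises the barrier, counted from the separated molecules, by 12.4 kcal/mol.

The last answer for the saddle point is a barrier of 44.8 kcal/mol in electronic energy above the separated molecules at ωB97M-V/def2-TZVP//B3LYP-D3(BJ)/def2-SVP in the gas phase. The answer for the two sides is a reaction energy in electronic energy between the separate, relaxed molecules of the two sides at ωB97M-V/def2-TZVP//B3LYP-D3(BJ)/def2-SVP in the gas phase that comes to -17.2 kcal/mol. One number is still missing, the shift for this level: in electronic energy in the gas phase, the change from B3LYP-D3(BJ)/def2-SVP to ωB97M-V/def2-TZVP//B3LYP-D3(BJ)/def2-SVP raises the barrier, counted from the separated molecules, by 12.2 kcal/mol.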